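`CC[C:4]#[N+:5][CH2-:3].C=[C:1]=[CH2:8]`

Two bonds have to be made in this step, C4-C1 and C3-C8, and none has to be broken outright: `CC[C:4]#[N+:5][CH2-:3].C=[C:1]=[CH2:8]>>C=[C:1]1[C:4](CC)=[N:5][CH2:3][CH2:8]1`. One partner, `CC[C:4]#[N+:5][CH2-:3]`, carries an ethyl group on C4, a triple bond from C4 to N5 and a formal positive charge on N5; C3, the methylene end joined to N5, bears the formal negative charge. The other partner, `C=[C:1]=[CH2:8]`, is a chain of three carbons with two cumulated double bonds; C1 is its central atom and C8 one of its methylene ends. The new bonds join C4 to the central carbon C1 and C3 to the methylene carbon C8. C1-C8 drops to a single bond, while the double bond from C1 to the other methylene end stands in the product as drawn. In the product, `C=[C:1]1[C:4](CC)=[N:5][CH2:3][CH2:8]1`, C4 keeps its ethyl group and is doubly bonded to N5, and neither N5 nor C3 carries a formal charge. The ring of the product is five-membered. Of its atoms, C4, N5 and C3 come from one partner, C1 and C8 from the other.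

The step drawn here, read from left to right, is a 1,3-dipolar cycloaddition of a nitrile ylide to an alkene.

What the drawing cannot supply is the place of the transition state on the path, the height of the barrier and the energy of the whole step. From here on the discussion rests on the calculation. Unless something else is named, an energy here is an electronic energy at B3LYP-D3(BJ)/def2-SVP in the gas phase and a barrier is counted from the complex of the two partners. The charges are IAO charges and the bond orders are of Wiberg's kind, in the IAO basis. Along the path the bonds change in one stage.

Where on the path does the transition state lie? The transition state lies at 31% of the stretch of the path in which the bonds change. The atom pairs to look at are C4 and C1, and C3 and C8: 31% into the stretch of the path in which the bonds change, the electronic energy at B3LYP-D3(BJ)/def2-SVP in the gas phase stands at 9.7 kcal/mol above the complex of the two partners; C4-C1 is 2.38 Å long (bond order 0.22), C3-C8 is 2.66 Å long (0.20).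

How high is the barrier? The climb comes out as a 9.7 kcal/mol barrier above the complex of the two partners, in electronic energy at B3LYP-D3(BJ)/def2-SVP in the gas phase, set beside an 11.3 kcal/mol barrier above the complex of the two partners, in electronic energy at ωB97M-V/def2-TZVP//B3LYP-D3(BJ)/def2-SVP in the gas phase.

How far have C4-C1 and C3-C8 come at the transition state? At the transition state the two forming bonds stand, on average, at 20% of their change in bond order; under 40% counts as early and over 60% as late, so it is early; the per cent of the stretch measures something else, the place on the way.

Attention returns to C4-C1 and C3-C8: 99% into the stretch of the path in which the bonds change, the electronic energy at B3LYP-D3(BJ)/def2-SVP in the gas phase stands at 65.4 kcal/mol below the complex of the two partners; C4-C1 is 1.61 Å long (bond order 0.98), C3-C8 is 1.75 Å long (0.94).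

The point at 99% of that stretch is not the path's end: its energy stands 15.8 kcal/mol above the minimum at the product end of the path. The calculation gives a -81.2 kcal/mol reaction energy between the minima at the two ends of the path, in electronic energy at B3LYP-D3(BJ)/def2-SVP in the gas phase.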